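`CC[N+:3](=[CH2:8])[O-:7].NC(=O)[CH:2]=[CH2:6]`

Two bonds have to be made: C8-C2 forms and O7-C6 forms. No bond of either molecule is broken outright. The partners are `CC[N+:3](=[CH2:8])[O-:7]` and `NC(=O)[CH:2]=[CH2:6]`, and what comes out is `CC[N:3]1[CH2:8][C@@H:2](C(N)=O)[CH2:6][O:7]1`.

What else changes in the drawing? C8-N3 drops to a single bond, and C2-C6 drops to a single bond. The formal charges on N3 and O7 are gone in the product, where a five-membered ring holds both atoms. C2 keeps its amide group and becomes a stereocentre.

What shape does the saddle point have? The reacting atoms C8, N3, O7, C6 and C2 form a ring of five atoms there, in the exo arrangement, with the acrylamide s-trans. The saddle point and the minima on both sides were optimised at B3LYP-D3(BJ)/def2-SVP in the gas phase. All other levels are single points on these geometries.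

How high is the barrier, and how does the number differ from one level to another? A convention comes before any energy: barriers are counted from the separated molecules; unless something else is named they are given in electronic energy, in the gas phase, at B3LYP-D3(BJ)/def2-SVP. For the geometry's own level the calculation finds a barrier of 5.7 kcal/mol in electronic energy above the separated molecules at B3LYP-D3(BJ)/def2-SVP in the gas phase.

What do the other levels give? One of them yields a barrier of 8.5 kcal/mol in electronic energy above the separated molecules at M06-2X/6-311+G(d,p)//B3LYP-D3(BJ)/def2-SVP in the gas phase. Next stands a barrier of 7.2 kcal/mol in electronic energy above the separated molecules at PBE0-D3(BJ)/def2-TZVP//B3LYP-D3(BJ)/def2-SVP in the gas phase. Then there is a barrier of 10.1 kcal/mol in electronic energy above the separated molecules at ωB97X-D/6-311+G(d,p)//B3LYP-D3(BJ)/def2-SVP in the gas phase. The list closes with a barrier of 7.7 kcal/mol in electronic energy above the separated molecules at ωB97X-D/def2-SVP//B3LYP-D3(BJ)/def2-SVP in the gas phase.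

What is the energy of the ring closure as a whole? The geometry's own level has a reaction energy of -32.4 kcal/mol in electronic energy between the separate, relaxed molecules of the two sides at B3LYP-D3(BJ)/def2-SVP in the gas phase. The single points come to a reaction energy of -36.6 kcal/mol in electronic energy between the separate, relaxed molecules of the two sides at M06-2X/6-311+G(d,p)//B3LYP-D3(BJ)/def2-SVP in the gas phase and to a reaction energy of -34.8 kcal/mol in electronic energy between the separate, relaxed molecules of the two sides at PBE0-D3(BJ)/def2-TZVP//B3LYP-D3(BJ)/def2-SVP in the gas phase. The remaining two values are a reaction energy of -34.2 kcal/mol in electronic energy between the separate, relaxed molecules of the two sides at ωB97X-D/6-311+G(d,p)//B3LYP-D3(BJ)/def2-SVP in the gas phase and a reaction energy of -39.1 kcal/mol in electronic energy between the separate, relaxed molecules of the two sides at ωB97X-D/def2-SVP//B3LYP-D3(BJ)/def2-SVP in the gas phase.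

How large is each shift of the barrier against the geometry's own level? Going from B3LYP-D3(BJ)/def2-SVP to M06-2X/6-311+G(d,p)//B3LYP-D3(BJ)/def2-SVP, in electronic energy in the gas phase, raises the barrier, counted from the separated molecules, by 2.8 kcal/mol. Going from B3LYP-D3(BJ)/def2-SVP to PBE0-D3(BJ)/def2-TZVP//B3LYP-D3(BJ)/def2-SVP, in electronic energy in the gas phase, raises the barrier, counted from the separated molecules, by 1.6 kcal/mol. Going from B3LYP-D3(BJ)/def2-SVP to ωB97X-D/6-311+G(d,p)//B3LYP-D3(BJ)/def2-SVP, in electronic energy in the gas phase, raises the barrier, counted from the separated molecules, by 4.5 kcal/mol. Going from B3LYP-D3(BJ)/def2-SVP to ωB97X-D/def2-SVP//B3LYP-D3(BJ)/def2-SVP, in electronic energy in the gas phase, raises the barrier, counted from the separated molecules, by 2.1 kcal/mol.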